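The alkene `COC(=O)O[CH:5]=[CH2:8]` carries a methoxycarbonyloxy group on C5 and two hydrogens on C8. It meets one of two dipoles. In the acetyl member the dipole is `C/[N+:2]([CH2-:4])=[CH:1]\[C:9](C)=O`: C1 bears an acetyl group through C9, N2 bears a methyl group, and C4 is a methylene end. In the hydrogen member the dipole is `C[N+:2](=[CH2:1])[CH2-:4]`, with the same N2 and C4, and C1 bears a hydrogen in place of the acetyl group.

In both reactions C1-C8 and C4-C5 form, and C8-C5 and C1-N2 drop to single bonds. A ring of five atoms closes, made up of C1, N2, C4, C5 and C8. C1 is thus an atom that gains a bond, and the varied group stands directly on it. What does this one change do to the barrier? What does it do to the new bonds, and to the charges on the reacting atoms?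

Start with the barrier. For the energies, the setting, unless another is named: electronic energy, ωB97M-V/def2-TZVP//B3LYP-D3(BJ)/def2-SVP, the gas phase, with a barrier measured from the separated molecules. In the calculation, from the hydrogen member to the acetyl member the barrier in electronic energy above the separated molecules at ωB97M-V/def2-TZVP//B3LYP-D3(BJ)/def2-SVP in the gas phase goes up by 5.5 kcal/mol, from -1.8 kcal/mol to 3.7 kcal/mol. A second pair of barriers stands beside these: the barrier in electronic energy above the separated molecules at B3LYP-D3(BJ)/def2-SVP in the gas phase for the acetyl member, 0.3 kcal/mol, is higher than that for the hydrogen member, -4.9 kcal/mol.

Now the transition states. The bond orders are of Wiberg's kind, in the IAO basis and the charges are IAO charges, at B3LYP-D3(BJ)/def2-SVP. The bond to ask about is C1-C8, at the carbon that carries the varied group. How does it stand against C4-C5 in the hydrogen member? At the transition state of the hydrogen member, C1-C8 and C4-C5 are about equally far along. How evenly do the two bonds change in each member? The synchronicity at the transition state of the acetyl member, 0.90, is smaller than that at the transition state of the hydrogen member, 0.98. And how far along is the step at the saddle point? The mean share of their change in bond order that the two forming bonds have made at the transition state of the acetyl member, 31%, is larger than that at the transition state of the hydrogen member, 19%, and the transition state is early in both members.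

Where does each step end? The reaction energy in electronic energy between the separate, relaxed molecules of the two sides at ωB97M-V/def2-TZVP//B3LYP-D3(BJ)/def2-SVP in the gas phase for the hydrogen member, -75.8 kcal/mol, is lower than that for the acetyl member, -61.9 kcal/mol.

The remaining question concerns the charges on the carbons that take the new bonds. At the seat of the acetyl group, the charge on C1 at the transition state of the acetyl member, -0.17 e, is more positive than that at the transition state of the hydrogen member, -0.30 e. At the other end of the dipole, the charge on C4 at the transition state of the acetyl member, -0.22 e, is more positive than that at the transition state of the hydrogen member, -0.31 e. On the alkene carbons, the two members are about the same in the charge on C8 and the charge on C5, all at the transition state.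

Does the charge on C4 go along with the barrier here?

In this pair the lower barrier in electronic energy above the separated molecules at ωB97M-V/def2-TZVP//B3LYP-D3(BJ)/def2-SVP in the gas phase goes with the more negative charge on C4 at the transition state.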